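`C=C[C:4]#[N+:5][O-:7].CC(C)(Br)[CH:1]=[O:3]`

A vinyl group sits on C4 of the nitrile oxide `C=C[C:4]#[N+:5][O-:7]`, at one end of the chain of C4, N5 and O7. C1 of the aldehyde `CC(C)(Br)[CH:1]=[O:3]` carries one hydrogen and a neighbouring carbon that bears a bromine atom and two methyl groups. The right-hand side is `C=C[C:4]1=[N:5][O:7][C@H:1](C(C)(C)Br)[O:3]1`. The step drawn here, read from left to right, is a 1,3-dipolar cycloaddition of a nitrile oxide to a carbonyl group.

Which bonds are new on the product side? C4-O3 forms, joining the chain carbon to the carbonyl oxygen, and O7-C1 forms, joining the oxide oxygen to the carbonyl carbon. The new bonds close a five-membered ring of C4, N5, O7, C1 and O3.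

Which bonds are gone? No pair of atoms comes apart as drawn. O3-C1 drops to a single bond, and C4-N5, drawn triple in the nitrile oxide, is drawn double in the ring. The formal charges on N5 and O7 are absent from the right-hand side.

What do the reacting carbons carry in the product? C1 bears O3, O7, its hydrogen and the carbon with the bromine atom, and it is drawn as a stereocentre. C4 bears O3, N5 and the vinyl group.

The energies are electronic, in the gas phase; by reaction energy is meant the difference between the separate, relaxed molecules of the two sides; the geometries come from B3LYP-D3(BJ)/def2-SVP and stay the same at both levels. The reaction energy of this step is -35.3 kcal/mol at B3LYP-D3(BJ)/def2-SVP, -43.4 kcal/mol at ωB97M-V/def2-TZVP; the shift is -8.1 kcal/mol. Among the 73 steps counted for this class, the median shift is -7.9 kcal/mol and eight of ten fall between -9.0 kcal/mol and -6.8 kcal/mol; this step, one of those counted, lies inside that span. For a further step of this class, its reaction energy at B3LYP-D3(BJ)/def2-SVP less 7.9 kcal/mol stands for the one at ωB97M-V/def2-TZVP, usually to within 1.1 kcal/mol (how far that span reaches from its median); the margin is on the shift between the two levels alone, not on how accurate either level is. For this step the rule yields -35.3 kcal/mol less 7.9 kcal/mol, that is -43.2 kcal/mol; at ωB97M-V/def2-TZVP the calculation gives -43.4 kcal/mol, 0.2 kcal/mol away, inside the margin.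

How often such an estimate holds was counted on some computed cases of the class; for further cases it may hold less often.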